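In the drawn reaction `FC(c1ccc(cc1)C1NN=C(c2ccc(cc2)C(F)(F)F)N(N=1)C([CH2:4][Cl:5])=O)(F)F.C[S-:8]>>FC(F)(F)c1ccc(cc1)C1N(C(=O)[CH2:4][S:8]C)N=C(NN=1)c1ccc(C(F)(F)F)cc1.[Cl-:5]`, C4 is a methylene carbon whose two other neighbours are Cl5 and a carbonyl carbon. That carbonyl carbon also carries a ring nitrogen, so the carbonyl group joins the methylene carbon to a heterocycle. The ring has six members, four nitrogen atoms and two carbons, and one of its nitrogens bears a hydrogen. Each of the two ring carbons bears a phenyl ring, and each phenyl ring carries a trifluoromethyl group. In the methanethiolate, S8 bears a methyl group and the formal negative charge. The change drawn is a displacement of chloride from a chloroacetamide by a thiolate. Between the two sides of the equation, the bond C4-S8 forms and the bond C4-Cl5 breaks. The heterocycle, the carbonyl group and both trifluoromethyl groups appear on both sides as drawn, and Cl5 appears on the right as chloride.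

C4-Cl5 exists in the reactant alone, and C4-S8 in the product alone. The optimised structures have a C4-Cl5 separation of 1.82 Å at the reactant end and C4-S8 at 1.81 Å at the end of the path. How long are these two bonds at the saddle point? The calculation has 2.53 Å for C4-S8 and 2.12 Å for C4-Cl5 at the saddle point. How far has each bond changed in electronic terms? Here GFN2-xTB provided the Wiberg bond orders and the charges. The optimised saddle point shows a bond order of 0.26 for C4-S8 in the transition state and a bond order of 0.59 for C4-Cl5. Which partner supplies electrons to the other? The methanethiolate has given up charge at the transition state, and the substrate has taken up charge at the saddle point.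

How large is the barrier? Behind both energies and geometries stands the neural network potential OrbMol v2. For the energy, barriers count from the two partners' complex, in gas-phase electronic energy, unless said otherwise. The calculation gives this step a barrier that comes to 4.4 kcal/mol. The path was traced from one starting conformer. The potential imitates ωB97M-V/def2-TZVPD.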